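Let us put on the board exactly what is drawn: `F[C:7]([CH:5]=[CH2:4])=[CH2:6].CO/[CH:8]=[CH:2]/C#N>>CO[C@H:8]1[CH2:4][CH:5]=[C:7](F)[CH2:6][C@@H:2]1C#N`. On the left-hand molecule the fluorine sits on C7, an inner carbon joined to C5 and to the methylene end C6. The other methylene end, C4, is joined to C5. On the second molecule the methoxy group sits on C8 and the cyano group on C2, and these two carbons share a double bond.

As drawn, from left to right, this step is a Diels-Alder reaction.

C4-C8 forms and C6-C2 forms. C5-C7 rises to a double bond. C4-C5 drops to a single bond, C7-C6 drops to a single bond and C8-C2 drops to a single bond. The product ring has six atoms.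

How high should the climb be? The forecaster reasoned that the fluorine would hardly change the reactivity of the diene. It reasoned that the cyano group would lower the empty orbital of the alkene and that the methoxy group would partly offset this. The forecaster judged that joining C2 to C6 would be a poorly matched pairing. It expected a barrier a little above that of a well-matched activated case and below that of an unactivated alkene. For the overall energy, the forecaster reasoned that trading three pi bonds for two sigma bonds and a new pi bond would be strongly exothermic. It expected the substituents to change this only modestly.

Now we turn to the calculation. Energies are given in electronic energy at ωB97M-V/def2-TZVP//B3LYP-D3(BJ)/def2-SVP in the gas phase and a barrier is counted from the separated molecules, unless something else is named. The transition state computed for this step is the endo one. The saddle point of this step comes in with a 27.5 kcal/mol barrier above the separated molecules, in electronic energy at ωB97M-V/def2-TZVP//B3LYP-D3(BJ)/def2-SVP in the gas phase.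

The blind forecast of 19.5 kcal/mol for the barrier in electronic energy above the separated molecules at ωB97M-V/def2-TZVP//B3LYP-D3(BJ)/def2-SVP in the gas phase was 8.0 kcal/mol too low.

That is one way of quoting the barrier, so let us walk through the others for the same saddle point. Zero-point energy is the first thing we switch on. The board now carries a 28.4 kcal/mol barrier above the separated molecules, in electronic energy with zero-point energy at ωB97M-V/def2-TZVP//B3LYP-D3(BJ)/def2-SVP in the gas phase. Next comes a 27.8 kcal/mol barrier above the separated molecules, in enthalpy at ωB97M-V/def2-TZVP//B3LYP-D3(BJ)/def2-SVP in the gas phase.

By the free energy of activation we mean the gap in free energy between the saddle point and the separated reactants. The calculation arrives at a 41.1 kcal/mol barrier above the separated molecules, in free energy (harmonic, 1 atm) at ωB97M-V/def2-TZVP//B3LYP-D3(BJ)/def2-SVP in the gas phase. The low modes are the next thing we change, and we write a 41.7 kcal/mol barrier above the separated molecules, in free energy (low modes after Grimme, 1 atm) at ωB97M-V/def2-TZVP//B3LYP-D3(BJ)/def2-SVP in the gas phase. The standard state is the last switch on our list. Here we note a 39.3 kcal/mol barrier above the separated molecules, in free energy (harmonic, 1 M) at ωB97M-V/def2-TZVP//B3LYP-D3(BJ)/def2-SVP in the gas phase. Its partner is a 39.8 kcal/mol barrier above the separated molecules, in free energy (low modes after Grimme, 1 M) at ωB97M-V/def2-TZVP//B3LYP-D3(BJ)/def2-SVP in the gas phase.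

Now we keep the geometries fixed and change the method alone. Side by side, the barrier in electronic energy above the separated molecules in the gas phase, always with the saddle point and the minima on both sides as optimised at B3LYP-D3(BJ)/def2-SVP, comes to 21.6 kcal/mol at B3LYP-D3(BJ)/def2-SVP, 30.3 kcal/mol at B3LYP/6-31G(d), 26.8 kcal/mol at M06-2X/def2-TZVP and 27.5 kcal/mol at ωB97M-V/def2-TZVP. Taking the shifts one at a time, from B3LYP-D3(BJ)/def2-SVP to B3LYP/6-31G(d)//B3LYP-D3(BJ)/def2-SVP the barrier, counted from the separated molecules, rises by 8.7 kcal/mol; both barriers are in electronic energy in the gas phase. In the same way, from B3LYP-D3(BJ)/def2-SVP to M06-2X/def2-TZVP//B3LYP-D3(BJ)/def2-SVP the barrier, counted from the separated molecules, rises by 5.2 kcal/mol; both barriers are in electronic energy in the gas phase.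

Where does the step lead?

The geometry's own level has a reaction energy that comes to -38.5 kcal/mol between the minima at the two ends of the path, in electronic energy at B3LYP-D3(BJ)/def2-SVP in the gas phase. The path has a reaction energy that comes to -41.8 kcal/mol between the minima at the two ends of the path, in electronic energy at ωB97M-V/def2-TZVP//B3LYP-D3(BJ)/def2-SVP in the gas phase. The step also has a reaction energy that comes to -40.7 kcal/mol between the separate, relaxed molecules of the two sides, in electronic energy at ωB97M-V/def2-TZVP//B3LYP-D3(BJ)/def2-SVP in the gas phase.

The blind forecast of -39.0 kcal/mol for the reaction energy in electronic energy between the separate, relaxed molecules of the two sides at ωB97M-V/def2-TZVP//B3LYP-D3(BJ)/def2-SVP in the gas phase was 1.7 kcal/mol too high, which counts as a hit.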